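`CO[C:5]([CH:4]=[CH2:3])=[CH2:9].COC(=O)[C:6](Br)=[CH2:2]`

Six atoms, C3, C4, C5, C9, C2 and C6, make up the ring in which the bonds change at the saddle point of this reaction: `CO[C:5]([CH:4]=[CH2:3])=[CH2:9].COC(=O)[C:6](Br)=[CH2:2]>>COC(=O)[C@:6]1(Br)[CH2:3][CH:4]=[C:5](OC)[CH2:9][CH2:2]1`. The step drawn here, read from left to right, is a Diels-Alder reaction. The diene, `[CH2:3]=[CH:4][C:5](=[CH2:9])OC`, is a chain of four carbons in the order C3, C4, C5, C9, with its double bonds at C3-C4 and C5-C9. Its ends, C3 and C9, are methylene carbons, and the inner carbon C5 bears a methoxy group. The dienophile, `[CH2:2]=[C:6](Br)C(=O)OC`, has its double bond at C6-C2: C2 is a methylene end, and C6 bears a bromine atom and the methoxycarbonyl group. C3-C6 forms, and C9-C2 forms. C3-C4 drops to a single bond, C5-C9 drops to a single bond, and C6-C2 drops to a single bond, while C4-C5 rises to a double bond. The transition state is endo, with the methoxycarbonyl group as the reference group, and s-cis at the carbonyl group on C6. New in the product, `COC(=O)[C@:6]1(Br)[CH2:3][CH:4]=[C:5](OC)[CH2:9][CH2:2]1`, is a six-membered carbon ring, in which C6 is a quaternary stereocentre bonded to C3 and C2. In this class two molecules meet at the saddle point; level, geometries and harmonic frequencies: B3LYP-D3(BJ)/def2-SVP; ideal gases, 298.15 K, 1 atm each; barriers count from the separated molecules. A Gibbs free energy of activation adds to the electronic barrier the changes in zero-point energy, thermal enthalpy and, times minus the temperature, entropy. A correction of +15.4 kcal/mol leads from this step's barrier of 6.3 kcal/mol in electronic energy to 21.7 kcal/mol in free energy. Two molecules become one unit at the saddle point, so free motion turns into vibration: the entropy term alone comes to +14.4 kcal/mol. Four in five of 3,917 counted steps of the class show a correction from +14.2 kcal/mol to +15.8 kcal/mol, median +15.0 kcal/mol; this step's correction lies inside that range. With only the electronic barrier of a further step in hand: add 15.0 kcal/mol, keep 0.8 kcal/mol as margin; at least four of five counted steps lay inside. Here: 21.3 kcal/mol by the sum, 21.7 kcal/mol by the calculation: 0.4 kcal/mol apart, inside the margin. With the geometries unchanged, a better level, ωB97M-V/def2-TZVP, gives this step an electronic barrier of 14.9 kcal/mol.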